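Start with the groups on the reacting atoms in `C1CC1[N+:1](=[CH2:2])[O-:9].FC(F)(F)[C:7]1=[CH:8]CCC1>>FC(F)(F)[C@@:7]12CCC[C@@H:8]1[O:9][N:1](C1CC1)[CH2:2]2`. N1 carries a cyclopropyl group and stands between the methylene end C2 and O9; it holds the formal plus charge, and O9 holds the formal minus charge. In the other molecule, C7 bears the trifluoromethyl group, C8 bears one hydrogen, and both atoms belong to a five-membered ring of carbons. What must change? C2-C7 and O9-C8 are the new bonds, so a new ring closes through N1, C2, C7, C8 and O9. C2-N1 and C7-C8 each drop to a single bond.

The step drawn here, read from left to right, is a 1,3-dipolar cycloaddition of a nitrone to an alkene. The group on the reacting carbon of the ring sits under the dipole's middle atom, and the ring that holds the reacting double bond points away from that atom.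

Now two questions for you. How high does the saddle point stand above the separated molecules? And how far does that number differ from level to level, on one set of structures? The saddle point and the minima on both sides were optimised at B3LYP-D3(BJ)/def2-SVP, and every other level in this case is a single point on those geometries. Here the level is B3LYP-D3(BJ)/def2-SVP in the gas phase, energies are told in electronic energy and a barrier is measured from the separated molecules, save where something else is named. At the saddle point the reacting atoms form a ring of five atoms. The climb to it comes out as a 2.5 kcal/mol barrier at B3LYP-D3(BJ)/def2-SVP in the gas phase, in electronic energy, above the separated molecules.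

Now keep the structures and change the level. The first single point changes the basis set alone, and it gives a 2.6 kcal/mol barrier at B3LYP-D3(BJ)/6-31G(d)//B3LYP-D3(BJ)/def2-SVP in the gas phase, in electronic energy, above the separated molecules. What comes with another functional, on two basis sets? One single point yields a 6.5 kcal/mol barrier at M06-2X/6-311+G(d,p)//B3LYP-D3(BJ)/def2-SVP in the gas phase, in electronic energy, above the separated molecules. Its partner yields a 9.3 kcal/mol barrier at M06-2X/def2-TZVP//B3LYP-D3(BJ)/def2-SVP in the gas phase, in electronic energy, above the separated molecules. Two functionals remain. The next single point gives a 7.4 kcal/mol barrier at PBE0-D3(BJ)/def2-TZVP//B3LYP-D3(BJ)/def2-SVP in the gas phase, in electronic energy, above the separated molecules. The last one gives an 8.1 kcal/mol barrier at ωB97M-V/def2-TZVP//B3LYP-D3(BJ)/def2-SVP in the gas phase, in electronic energy, above the separated molecules.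

And the energy of the whole step, from the separate molecules to the product? The geometry's own level gives a reaction energy of -35.4 kcal/mol at B3LYP-D3(BJ)/def2-SVP in the gas phase, in electronic energy, between the separate, relaxed molecules of the two sides. In the same order, the first single point gives a reaction energy of -36.5 kcal/mol at B3LYP-D3(BJ)/6-31G(d)//B3LYP-D3(BJ)/def2-SVP in the gas phase, in electronic energy, between the separate, relaxed molecules of the two sides. The next pair gives a reaction energy of -40.2 kcal/mol at M06-2X/6-311+G(d,p)//B3LYP-D3(BJ)/def2-SVP in the gas phase, in electronic energy, between the separate, relaxed molecules of the two sides and a reaction energy of -37.3 kcal/mol at M06-2X/def2-TZVP//B3LYP-D3(BJ)/def2-SVP in the gas phase, in electronic energy, between the separate, relaxed molecules of the two sides. The last pair gives a reaction energy of -36.2 kcal/mol at PBE0-D3(BJ)/def2-TZVP//B3LYP-D3(BJ)/def2-SVP in the gas phase, in electronic energy, between the separate, relaxed molecules of the two sides and a reaction energy of -39.6 kcal/mol at ωB97M-V/def2-TZVP//B3LYP-D3(BJ)/def2-SVP in the gas phase, in electronic energy, between the separate, relaxed molecules of the two sides.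

Now put each barrier beside the one at the geometry's own level. How far does each single point stand from it? Take the change of basis set to begin with: set against B3LYP-D3(BJ)/def2-SVP, B3LYP-D3(BJ)/6-31G(d)//B3LYP-D3(BJ)/def2-SVP moves the barrier, counted from the separated molecules, by 0.1 kcal/mol: the two values count as about the same; both barriers are in electronic energy in the gas phase. Next, set against B3LYP-D3(BJ)/def2-SVP, M06-2X/6-311+G(d,p)//B3LYP-D3(BJ)/def2-SVP raises the barrier, counted from the separated molecules, by 4.0 kcal/mol; both barriers are in electronic energy in the gas phase. With the partner basis set, set against B3LYP-D3(BJ)/def2-SVP, M06-2X/def2-TZVP//B3LYP-D3(BJ)/def2-SVP raises the barrier, counted from the separated molecules, by 6.8 kcal/mol; both barriers are in electronic energy in the gas phase. For the fourth single point, set against B3LYP-D3(BJ)/def2-SVP, PBE0-D3(BJ)/def2-TZVP//B3LYP-D3(BJ)/def2-SVP raises the barrier, counted from the separated molecules, by 4.9 kcal/mol; both barriers are in electronic energy in the gas phase. And for the last one, set against B3LYP-D3(BJ)/def2-SVP, ωB97M-V/def2-TZVP//B3LYP-D3(BJ)/def2-SVP raises the barrier, counted from the separated molecules, by 5.6 kcal/mol; both barriers are in electronic energy in the gas phase.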